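`N#CC[N:1]=[N+:5]=[N-:4].CS(=O)(=O)[C:9](C)=[CH2:2]`

Which bonds have to be made and broken among N1, N4, C2 and C9 in `N#CC[N:1]=[N+:5]=[N-:4].CS(=O)(=O)[C:9](C)=[CH2:2]>>CS(=O)(=O)[C@:9]1(C)[N:4]=[N:5][N:1](CC#N)[CH2:2]1`?

The step drawn here, read from left to right, is a 1,3-dipolar cycloaddition of an azide to an alkene.

What is the left-hand molecule? It is an azide, a chain of three nitrogens: N1, N5 and N4. N5 stands in the middle of the chain and carries the formal positive charge, and the terminal N4 carries the formal negative charge. N1-N5 and N5-N4 are both drawn as double bonds. N1 bears a cyanomethyl group, a methylene carbon joined to the cyano group.

What is the right-hand molecule? It is an alkene, with a double bond between C2 and C9. C2 is an unsubstituted methylene end with two hydrogens. C9 bears a methyl group and a methylsulfonyl group, attached through sulfur; that sulfur carries two oxygens and a methyl group of its own.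

Which atoms become joined? The two ends of the azide chain meet the two carbons of the alkene. N1, the nitrogen with the cyanomethyl group, is joined to the methylene carbon: N1-C2 forms. The terminal N4 is joined to the carbon with the two substituents: N4-C9 forms. Those are the two new bonds, and no bond breaks outright. C2-C9 drops to a single bond, and N1-N5 drops to a single bond. N5 gains no new partner. No bond of the cyano group or of the methylsulfonyl group changes.

What is new in the product? It holds a five-membered ring of C9, N4, N5, N1 and C2, with a double bond between N4 and N5 and no formal charges. N1 now bears three groups: the cyanomethyl group, N5 and C2. C9 now bears four different substituents, the methyl group, the methylsulfonyl group, N4 and C2, and it is drawn with a defined configuration.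

In this class two molecules meet at the saddle point; level, geometries and harmonic frequencies: B3LYP-D3(BJ)/def2-SVP; ideal gases, 298.15 K, 1 atm each; barriers count from the separated molecules.

The Gibbs free energy of activation is the electronic barrier plus the changes in zero-point energy and thermal enthalpy, plus the entropy term, which is minus the temperature times the change in entropy.

10.1 kcal/mol in electronic energy, 24.4 kcal/mol in free energy: a correction of +14.3 kcal/mol.

The entropy term alone comes to +13.6 kcal/mol: at the saddle point two molecules move as one unit, and free motion has turned into vibration.

Four in five of 470 counted reactions of the class show a correction from +12.9 kcal/mol to +15.1 kcal/mol, median +13.9 kcal/mol; here it lies inside that range.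

For a further reaction of the class: its electronic barrier plus 13.9 kcal/mol, margin 1.2 kcal/mol: enough in at least four of five counted reactions.

This reaction's own sum, 24.0 kcal/mol, misses the computed 24.4 kcal/mol by 0.4 kcal/mol: inside the margin. With the geometries unchanged, a better level, ωB97M-V/def2-TZVP, gives this step an electronic barrier of 17.1 kcal/mol.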